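`Cl[Si:6]Cl.CC(C)C[SiH:9](C)C`

What can be read off before any energy is named? Si6 carries two chlorine atoms and nothing else. Si9 carries two methyl groups, an isobutyl group and the hydrogen H9. The step as drawn is `Cl[Si:6]Cl.CC(C)C[SiH:9](C)C>>CC(C)C[Si:9](C)(C)[SiH:6](Cl)Cl`. Si6-Si9 forms, Si6-H9 forms, and Si9-H9 breaks. The step drawn here, read from left to right, is an insertion of a silylene into the Si-H bond of a hydrosilane.

How high is the barrier of this step? A sceptic asks at once which barrier is meant. Which kind of energy is it, and at which level? Does one saddle point have one height at all?

Any number needs its terms stated. Unless something else is named, barriers are counted from the separated molecules and given in electronic energy, in the gas phase, at ωB97M-V/def2-TZVP//B3LYP-D3(BJ)/def2-SVP. On those terms the calculation finds a barrier that comes to 12.0 kcal/mol above the separated molecules, in electronic energy at ωB97M-V/def2-TZVP//B3LYP-D3(BJ)/def2-SVP in the gas phase.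

What happens once the bare electronic energy is left behind? Zero-point energy is the first term to ask about, and with it the step has a barrier that comes to 12.3 kcal/mol above the separated molecules, in electronic energy with zero-point energy at ωB97M-V/def2-TZVP//B3LYP-D3(BJ)/def2-SVP in the gas phase. Enthalpy is next, and the step then shows a barrier that comes to 12.1 kcal/mol above the separated molecules, in enthalpy at ωB97M-V/def2-TZVP//B3LYP-D3(BJ)/def2-SVP in the gas phase.

The free energy of activation is the difference in free energy between the saddle point and the starting molecules, each taken in the same standard state. What does that quantity come to here? The computed answer is a barrier that comes to 24.3 kcal/mol above the separated molecules, in free energy (harmonic, 1 atm) at ωB97M-V/def2-TZVP//B3LYP-D3(BJ)/def2-SVP in the gas phase. The same question can be put at the level of the geometries, where at B3LYP-D3(BJ)/def2-SVP in the gas phase, free energy (harmonic, 1 atm) in place of electronic energy raises the barrier, counted from the separated molecules, by 12.3 kcal/mol.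

Two choices sit inside that free energy: the low modes and the standard state. Treating the low modes differently gives a barrier that comes to 25.3 kcal/mol above the separated molecules, in free energy (low modes after Grimme, 1 atm) at ωB97M-V/def2-TZVP//B3LYP-D3(BJ)/def2-SVP in the gas phase. Changing the standard state gives a barrier that comes to 22.4 kcal/mol above the separated molecules, in free energy (harmonic, 1 M) at ωB97M-V/def2-TZVP//B3LYP-D3(BJ)/def2-SVP in the gas phase. With both choices changed, the step has a barrier that comes to 23.4 kcal/mol above the separated molecules, in free energy (low modes after Grimme, 1 M) at ωB97M-V/def2-TZVP//B3LYP-D3(BJ)/def2-SVP in the gas phase.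

And if the structures stay fixed and the method of the energy alone varies? On the geometries optimised at B3LYP-D3(BJ)/def2-SVP, the saddle point's and those of the minima on both sides, the barrier in electronic energy above the separated molecules in the gas phase comes to 10.5 kcal/mol at B3LYP-D3(BJ)/def2-SVP, 11.6 kcal/mol at B3LYP-D3(BJ)/def2-TZVP, 10.6 kcal/mol at ωB97X-D/def2-SVP, 11.1 kcal/mol at ωB97X-D/def2-TZVP and 12.0 kcal/mol at ωB97M-V/def2-TZVP. What does the basis set alone do to the first of these? Going from B3LYP-D3(BJ)/def2-SVP to B3LYP-D3(BJ)/def2-TZVP//B3LYP-D3(BJ)/def2-SVP, in electronic energy in the gas phase, raises the barrier, counted from the separated molecules, by 1.1 kcal/mol. What does a change of functional alone do? Going from B3LYP-D3(BJ)/def2-SVP to ωB97X-D/def2-SVP//B3LYP-D3(BJ)/def2-SVP, in electronic energy in the gas phase, moves the barrier, counted from the separated molecules, by 0.1 kcal/mol: the two values count as about the same. And a change of both? Going from B3LYP-D3(BJ)/def2-SVP to ωB97X-D/def2-TZVP//B3LYP-D3(BJ)/def2-SVP, in electronic energy in the gas phase, moves the barrier, counted from the separated molecules, by 0.6 kcal/mol: the two values count as about the same.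

Where does the step lead? The path has a reaction energy of -24.8 kcal/mol between the minima at the two ends of the path, in electronic energy at B3LYP-D3(BJ)/def2-SVP in the gas phase. It also has a reaction energy of -26.1 kcal/mol between the minima at the two ends of the path, in electronic energy at ωB97M-V/def2-TZVP//B3LYP-D3(BJ)/def2-SVP in the gas phase.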